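As drawn, `C/[N+:4]([CH2-:8])=[CH:3]/C#N` carries its formal charges on neighbouring atoms: N4 is positive, the methylene carbon C8 negative. N4 bears a methyl group and is doubly bonded to C3, and C3 holds a hydrogen and the cyano group. The other molecule, `Cl[C:5]#[CH:2]`, is an alkyne with chlorine on C5 and a hydrogen on C2. In the product `C[N:4]1[CH2:8][CH:2]=[C:5](Cl)[C@H:3]1C#N` these five labelled atoms lie in one five-membered ring, with the chlorine-bearing C5 next to the cyano-bearing C3 and the unsubstituted C2 next to C8. Two bonds form, C3-C5 and C8-C2, and nothing breaks. The triple bond C5-C2 drops to a double bond, and the double bond N4-C3 to a single bond. The formal charges of the starting dipole are absent from the neutral ring.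

The whole change is written as `C/[N+:4]([CH2-:8])=[CH:3]/C#N.Cl[C:5]#[CH:2]>>C[N:4]1[CH2:8][CH:2]=[C:5](Cl)[C@H:3]1C#N`. The saddle point and the minima on both sides were optimised at B3LYP-D3(BJ)/def2-SVP, and every other level discussed below is a single point on those geometries. What remains open is a matter of size. How high does the saddle point lie above the two separate molecules? By how much does that value differ from one level to another? What is the share of the dispersion term?

A convention is needed at this point: the level is B3LYP-D3(BJ)/def2-SVP in the gas phase and the energies are given in electronic energy, unless something else is named; a barrier is counted from the separated molecules. At the level of the geometry itself the calculation yields a barrier of 1.5 kcal/mol in electronic energy above the separated molecules at B3LYP-D3(BJ)/def2-SVP in the gas phase. For the ring closure as a whole it returns a reaction energy in electronic energy between the separate, relaxed molecules of the two sides at B3LYP-D3(BJ)/def2-SVP in the gas phase that comes to -78.9 kcal/mol.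

The nearest variant in name leaves out the dispersion correction, and it shows a barrier of 8.6 kcal/mol in electronic energy above the separated molecules at B3LYP/def2-SVP//B3LYP-D3(BJ)/def2-SVP in the gas phase. On the part played by that term, at B3LYP-D3(BJ)/def2-SVP, in electronic energy, the D3(BJ) dispersion term lowers the barrier, counted from the separated molecules, by 7.1 kcal/mol. The corresponding single points have a reaction energy in electronic energy between the separate, relaxed molecules of the two sides at B3LYP/def2-SVP//B3LYP-D3(BJ)/def2-SVP in the gas phase that comes to -72.4 kcal/mol.

Next comes a change of functional with the basis set kept, for which the computed value is a barrier of 0.7 kcal/mol in electronic energy above the separated molecules at PBE0-D3(BJ)/def2-SVP//B3LYP-D3(BJ)/def2-SVP in the gas phase. Set against the starting level, going from B3LYP-D3(BJ)/def2-SVP to PBE0-D3(BJ)/def2-SVP//B3LYP-D3(BJ)/def2-SVP, in electronic energy in the gas phase, moves the barrier, counted from the separated molecules, by 0.8 kcal/mol, which counts as about the same. With the triple-zeta basis set the same functional has a barrier of 2.4 kcal/mol in electronic energy above the separated molecules at PBE0-D3(BJ)/def2-TZVP//B3LYP-D3(BJ)/def2-SVP in the gas phase. Here going from B3LYP-D3(BJ)/def2-SVP to PBE0-D3(BJ)/def2-TZVP//B3LYP-D3(BJ)/def2-SVP, in electronic energy in the gas phase, moves the barrier, counted from the separated molecules, by 0.9 kcal/mol, which counts as about the same.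

The remaining level keeps the triple-zeta basis set and changes the functional once again, with a barrier of 3.7 kcal/mol in electronic energy above the separated molecules at ωB97M-V/def2-TZVP//B3LYP-D3(BJ)/def2-SVP in the gas phase. Its single points come with a reaction energy in electronic energy between the separate, relaxed molecules of the two sides at ωB97M-V/def2-TZVP//B3LYP-D3(BJ)/def2-SVP in the gas phase that comes to -82.6 kcal/mol. For this saddle point, going from B3LYP-D3(BJ)/def2-SVP to ωB97M-V/def2-TZVP//B3LYP-D3(BJ)/def2-SVP, in electronic energy in the gas phase, raises the barrier, counted from the separated molecules, by 2.2 kcal/mol.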